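`Cl/[CH:6]=[CH:4]/[CH:2]=[CH2:9].C/[CH:8]=[CH:5]/C=O`

What happens to this cycloaddition when the chloro group on C6 is replaced by a methylthio group?

Let's begin with what the drawing gives you. The chloro member runs as `Cl/[CH:6]=[CH:4]/[CH:2]=[CH2:9].C/[CH:8]=[CH:5]/C=O>>C[C@H:8]1[CH2:9][CH:2]=[CH:4][C@H:6](Cl)[C@@H:5]1C=O`. The methylthio member keeps the dienophile `C/[CH:8]=[CH:5]/C=O` and uses the diene `[CH2:9]=[CH:2]/[CH:4]=[CH:6]/SC` in its place. Now find the groups. C5 carries the formyl group, C8 carries the methyl group, and C9 is a methylene end with no group on it. The varied group sits on C6, directly on a reacting atom. C6-C5 and C9-C8 are the two bonds that form. C2-C4 rises to a double bond, while C2-C9, C4-C6 and C5-C8 drop to single bonds, and a ring of six atoms closes.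

From these structures alone, a forecaster made its case. The forecaster reasoned that a methylthio group on C6 would donate lone-pair density into the diene. The forecaster thought a chloro group would be a much weaker donor and would pull density away from the diene. The forecaster judged that the methylthio group would pay some penalty at C6 and that this penalty would leave the electronic advantage standing. The forecaster expected the methylthio member to have the lower barrier and guessed the size of the gap as well.

Energies are given in electronic energy at ωB97M-V/def2-TZVP//B3LYP-D3(BJ)/def2-SVP in the gas phase and a barrier is counted from the separated molecules, unless something else is named. The blind forecast that the methylthio member would have the lower barrier holds: the barrier in electronic energy above the separated molecules at ωB97M-V/def2-TZVP//B3LYP-D3(BJ)/def2-SVP in the gas phase for the methylthio member, 15.7 kcal/mol, is lower than that for the chloro member, 18.6 kcal/mol. Set side by side, the barrier in electronic energy above the separated molecules at ωB97M-V/def2-TZVP//B3LYP-D3(BJ)/def2-SVP in the gas phase of the methylthio member lies 2.9 kcal/mol below that of the chloro member. For the size of that gap, the blind forecast of 3.0 kcal/mol for the gap by which the methylthio member would lie below the other, both barriers taken in electronic energy above the separated molecules at ωB97M-V/def2-TZVP//B3LYP-D3(BJ)/def2-SVP in the gas phase, came out 0.1 kcal/mol too large, which counts as a hit.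

Now let's look inside each transition state. By bond order is meant the Wiberg bond order in the IAO basis, at B3LYP-D3(BJ)/def2-SVP. The bond to ask about is C6-C5, on the atom that carries the varied group, and you compare it with C9-C8 in each member. At the transition state of the chloro member, C6-C5 is less advanced than C9-C8, and at the transition state of the methylthio member, C9-C8 is further along than C6-C5.

How far have those two bonds come? The two members are about the same in the mean share of their change in bond order that the two forming bonds have made, the share of its change in bond order that C9-C8 has made and the share of its change in bond order that C6-C5 has made, all at the transition state. As for the position on the path, the transition state is early in both members.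

How evenly do the two bonds change in each member? The synchronicity at the transition state of the chloro member, 0.62, is larger than that at the transition state of the methylthio member, 0.50.

And where does each reaction end? The reaction energy in electronic energy between the separate, relaxed molecules of the two sides at ωB97M-V/def2-TZVP//B3LYP-D3(BJ)/def2-SVP in the gas phase for the methylthio member, -40.2 kcal/mol, is higher than that for the chloro member, -41.6 kcal/mol.

Finally, you can set the barriers above beside those at the level of the geometries: the barrier in electronic energy above the separated molecules at B3LYP-D3(BJ)/def2-SVP in the gas phase for the chloro member, 11.4 kcal/mol, is higher than that for the methylthio member, 8.2 kcal/mol.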